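Which bonds have to be made and broken in `c1ccc(/[CH:2]=[CH:7]/[CH2:3][N:6]=[N+:1]=[N-:4])cc1>>c1ccc([C@H:2]([N:4]=[N+:1]=[N-:6])[CH:7]=[CH2:3])cc1`, and what does each side look like?

One bond has to be made, N4-C2, and one has to be broken, N6-C3. As drawn, from left to right, this step is a [3,3]-sigmatropic shift of an allylic azide (Winstein rearrangement). On the left, the carbon part of the molecule is an open chain of three atoms, C2, C7 and C3, with a phenyl ring on C2 and the azide group on C3. C3 is a methylene carbon, and C7-C2 is drawn as an E double bond. N6 is the azide nitrogen bonded to carbon, N1 is the central nitrogen of the group, and N4 is its terminal nitrogen. The six atoms C2, C7, C3, N6, N1 and N4 form one unbranched chain in the reactant, and the new bond N4-C2 joins its two ends. On the right, the azide group stands on C2, bonded through N4, and N6 is the terminal nitrogen. C2 is a drawn stereocentre that bears the phenyl ring. C7-C2 drops to a single bond, and C3-C7 rises to a double bond, with C3 as a terminal methylene carbon. The formal negative charge stands on N4 in the reactant and on N6 in the product.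

A single level serves throughout, B3LYP-D3(BJ)/def2-SVP in the gas phase, for geometries and harmonic frequencies too; in this class one molecule becomes another; the two reaction energies told here are taken between the reactant and the product, each at its lowest located minimum, as the product side's energy less the reactant side's. A correction of -0.4 kcal/mol leads from this step's reaction energy of 4.1 kcal/mol in electronic energy to 3.7 kcal/mol with zero-point energy. Every vibration keeps some energy even at absolute zero, its zero-point energy; as many molecules leave as entered, and what changes is how stiff the vibrations are. Class aside, over 14,077 computed steps in which one molecule becomes another, none larger than 26 non-hydrogen atoms, the median correction is 0.0 kcal/mol, four in five from -0.9 kcal/mol to +1.8 kcal/mol; where no class is known, nothing is added to the electronic reaction energy; keep a margin of 1.8 kcal/mol. Within the class, over 108 counted steps, the correction has its median at -0.5 kcal/mol; -0.9 kcal/mol to -0.3 kcal/mol holds four of five; this step's own correction lies inside that range. For a further step of the class: take 0.5 kcal/mol off its electronic reaction energy to obtain the one with zero-point energy; margin 0.4 kcal/mol (how far that range reaches from its median); the two margins come from how far the corrections scatter; the error of the level itself is in neither. This step by the coarser rule: 4.1 kcal/mol unchanged, against 3.7 kcal/mol from the calculation, a gap of 0.4 kcal/mol, inside that rule's margin of 1.8 kcal/mol. The class's rule yields 4.1 kcal/mol less 0.5 kcal/mol, that is 3.6 kcal/mol, and leaves 0.1 kcal/mol to the computed 3.7 kcal/mol: inside the class's margin of 0.4 kcal/mol; of the two the class's rule lands nearer.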